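The nitrone `C/[CH:3]=[N+:9](/C)[O-:1]` has a methyl group on C3 and another on N9, with a formal positive charge on N9 and a formal negative charge on O1. The alkyne `c1coc(C[C:8]#[CH:2])n1` ends in C2, which bears a hydrogen, and its inner carbon C8 bears a methylene group. That methylene group carries an oxazol-2-yl ring, joined through the ring carbon between its oxygen and its nitrogen. The step is drawn as `C/[CH:3]=[N+:9](/C)[O-:1].c1coc(C[C:8]#[CH:2])n1>>C[C@H:3]1[N:9](C)[O:1][CH:2]=[C:8]1Cc1ncco1`. Two bonds form, C3-C8 and O1-C2, and C3-N9 drops to a single bond. The triple bond between C8 and C2 is drawn as a double bond in the product, and C3, N9, O1, C2 and C8 make up a ring of five atoms there.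

What is changed? The second alkyne, `c1cc(C[C:8]#[CH:2])co1`, has a 3-furyl ring in place of the oxazol-2-yl ring, and the nitrone stays the same. The changed ring sits on the methylene carbon, and that carbon is joined to C8. Neither ring stands on an atom that forms a new bond.

What should such a change do to the barrier? The forecaster reasoned that the saturated methylene carbon would pass on the ring's influence only weakly. It expected the oxazol-2-yl ring to be the better electron acceptor, which would lower the alkyne orbitals a little. The forecaster concluded that the two barriers should be very close, with the oxazol-2-yl member marginally lower.

What follows is electronic energy at ωB97M-V/def2-TZVP on geometries from B3LYP-D3(BJ)/def2-SVP in the gas phase, with each barrier counted from the separated molecules, wherever nothing else is named. The blind forecast that the two barriers would come out about the same does not hold: the barrier in electronic energy above the separated molecules at ωB97M-V/def2-TZVP//B3LYP-D3(BJ)/def2-SVP in the gas phase for the 3-furyl member, 14.5 kcal/mol, is higher than that for the oxazol-2-yl member, 13.4 kcal/mol. As for the size of the gap, the blind forecast of 0.4 kcal/mol for the gap between the two barriers in electronic energy above the separated molecules at ωB97M-V/def2-TZVP//B3LYP-D3(BJ)/def2-SVP in the gas phase came out 0.7 kcal/mol too small. In the calculation, the barrier in electronic energy above the separated molecules at ωB97M-V/def2-TZVP//B3LYP-D3(BJ)/def2-SVP in the gas phase of the oxazol-2-yl member lies 1.1 kcal/mol below that of the 3-furyl member.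

How do the two transition states compare, bond by bond? The changed ring hangs from C8 through the methylene carbon. The bond to ask about next is C3-C8, and then O1-C2. Bond orders are Wiberg bond orders in the IAO basis, at B3LYP-D3(BJ)/def2-SVP. The two members are about the same in the C3-C8 distance, the O1-C2 distance, the mean share of their change in bond order that the two forming bonds have made and the synchronicity, all at the transition state. Within the furyl compound, C3-C8 and O1-C2 are about equally far along at the transition state of the 3-furyl member.

Where on the path do these saddle points stand? The transition state is early in both members.

Where does the step end? The products are `C[C@@H]1C(Cc2ncco2)=CON1C` and `C[C@@H]1C(Cc2ccoc2)=CON1C`, and the reaction energy in electronic energy between the separate, relaxed molecules of the two sides at ωB97M-V/def2-TZVP//B3LYP-D3(BJ)/def2-SVP in the gas phase for the 3-furyl member, -49.0 kcal/mol, and that for the oxazol-2-yl member, -49.0 kcal/mol, are about the same.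

How far does the effect hang on the level? The barrier in electronic energy above the separated molecules at B3LYP-D3(BJ)/def2-SVP in the gas phase for the 3-furyl member, 9.1 kcal/mol, is higher than that for the oxazol-2-yl member, 7.7 kcal/mol.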